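How far is the barrier of a step like this one corrected, and what margin should I keep for a further step of its class?

Start with the groups on the reacting atoms in the drawing: `CC(C)[N+:8](=[CH2:7])[CH-:9][CH:3]=[C:6](C)[CH3:5]>>CC(C)[N:8]([CH3:7])/[CH:9]=[CH:3]\[C:6](C)=[CH2:5]`.

The step drawn here, read from left to right, is a [1,6] shift of hydrogen from a methyl group, cis to the dipole on the far carbon of the vinyl group, to the methylene end of a vinyl azomethine ylide, giving an N-methyl-1-aminodiene.

In the reactant, C7 is a methylene end, joined by a double bond to N8. N8 bears the positive charge and an isopropyl group, and it is also bonded to C9, a carbon with one hydrogen and the negative charge. C9 is joined to C3, and C3 has a double bond to C6. C6 carries two methyl groups, and C5 is the one that holds H5, the hydrogen that moves.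

Now the bonds. H5-C5 breaks and H5-C7 forms. N8-C7 drops to a single bond, and C6-C3 drops to a single bond as well. C5-C6 rises to a double bond, and C3-C9 rises to a double bond. In the product, N8 and C9 have no formal charge, N8 bears C7 as a methyl group along with the isopropyl group, and C5 is a methylene end on C6. N8 and C6 are drawn cis across C3-C9.

Both barriers start from the reactant at its lowest located minimum; B3LYP-D3(BJ)/def2-SVP, gas phase, is the level of geometries, harmonic frequencies and energies alike; in this class one molecule passes through the saddle point. Vibrations keep half a quantum each even at absolute zero: the zero-point energy; its change on the way to the saddle point goes into the barrier. A correction of -1.8 kcal/mol leads from this step's barrier of 7.0 kcal/mol in electronic energy to 5.2 kcal/mol with zero-point energy. The corrections of 127 counted steps of the class have a median of -1.6 kcal/mol; four fifths lie from -2.1 kcal/mol to -1.2 kcal/mol; the step told here lies inside that range. For a further step of the class: its electronic barrier less 1.6 kcal/mol, margin 0.5 kcal/mol: enough in at least four of five counted steps. Applied here the rule yields 5.4 kcal/mol, the calculation 5.2 kcal/mol; that leaves 0.2 kcal/mol, which is inside the margin.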